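`Clc1ccc(-c2cccc[n:7]2)cc1.C[C:2](=[O:1])[O:8][OH:3]`

Take the nitrogen N7 of the pyridine and the peroxide oxygens O3 and O8 of the peracid, and read off what sits on them in `Clc1ccc(-c2cccc[n:7]2)cc1.C[C:2](=[O:1])[O:8][OH:3]>>Clc1ccc(-c2cccc[n+:7]2[O-:3])cc1.C[C:2]([OH:1])=[O:8]`.

The step drawn here, read from left to right, is an oxidation of a pyridine at nitrogen to its N-oxide by a peracid.

What stands next to N7? It has two ring neighbours and bears no substituent of its own. One neighbour is a ring carbon with a hydrogen, and the other is a ring carbon carrying a phenyl ring, which has a chlorine opposite its point of attachment.

And on the other molecule? A methyl group sits on the carbonyl carbon C2, which also holds O1 by a double bond and O8 by a single bond. O8 is tied to O3, and O3 carries H3.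

Which bonds change? Two bonds form and two break. N7-O3 forms and O3-O8 breaks, as O3 passes from O8 to N7. O3-H3 breaks and H3-O1 forms, as H3 passes from O3 to O1. The drawing also changes two carbon-oxygen bonds: C2-O1 drops to a single bond, and O8-C2 rises to a double bond.

What do you find on the product side? N7 now bears a formal positive charge, and O3, attached to N7 alone, bears a formal negative charge. Beside that molecule stands acetic acid, in which O1 holds the former H3 and O8 is the carbonyl oxygen.

The structures are the gas-phase ones throughout, and a solvent model is laid on them in single-point calculations; the barriers told here are electronic energies, all at B3LYP-D3(BJ)/def2-SVP; as its zero a barrier has the separated molecules. From a conductor-like polarizable continuum model of acetonitrile to the SMD (solvation model based on density) continuum model of acetonitrile this step's barrier goes from 7.6 kcal/mol to 9.4 kcal/mol; that makes a shift of +1.8 kcal/mol. Among the steps counted for the class, 55 in all, the shift of the barrier has +1.4 kcal/mol as its median and +0.9 kcal/mol to +1.7 kcal/mol as the span of eight in ten; this step, itself counted, lies above that span. Should a further step of the class come up, add 1.4 kcal/mol to the value in the conductor-like model of acetonitrile, and the result estimates that step's barrier in the SMD model of acetonitrile, the margin being 0.5 kcal/mol, the farthest that the span runs from its median; no error of a continuum model is in that margin, only the spread of the shift. This step's barrier by the rule is 7.6 kcal/mol plus 1.4 kcal/mol, which is 9.0 kcal/mol, beside 9.4 kcal/mol computed in the SMD model of acetonitrile, a distance of 0.4 kcal/mol, inside the margin; with nothing added the gap would be 1.8 kcal/mol; a step past the span's end nearer the median may still be inside the margin, which goes by the longer side. On the same geometries the more reliable ωB97M-V/def2-TZVP puts this step's gas-phase barrier 11.2 kcal/mol higher than B3LYP-D3(BJ)/def2-SVP does.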